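What is the barrier of the step `[CH:3]#[N+:9][O-:8].c1csc([CH:1]=[O:2])c1>>c1csc([C@@H:1]2[O:8][N:9]=[CH:3][O:2]2)c1`, given that one saddle point can be quoted as several different numbers?

At the transition state the reacting atoms form a ring of five atoms: C3, O2, C1, O8 and N9. In `[CH:3]#[N+:9][O-:8]`, C3 is bonded to N9 and N9 to O8. In `[O:2]=[CH:1]c1cccs1`, C1 carries O2 and the thiophene ring. Two bonds form, C3-O2 and O8-C1. O2-C1 drops to a single bond. C3-N9 is drawn as a triple bond on the left and as a double bond on the right. As drawn, from left to right, this step is a 1,3-dipolar cycloaddition of a nitrile oxide to a carbonyl group.

How high is the saddle point? How does its number respond to the kind of energy, to the level of theory and to a solvent continuum?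

For the energies that come next, unless the sentence names something else, read every energy as electronic energy at ωB97M-V/def2-TZVP on geometries from B3LYP-D3(BJ)/def2-SVP in the gas phase and every barrier as measured from the separated molecules. The calculation finds a barrier that comes to 17.4 kcal/mol in electronic energy above the separated molecules at ωB97M-V/def2-TZVP//B3LYP-D3(BJ)/def2-SVP in the gas phase.

Now the kinds of energy. Zero-point energy is the vibrational energy that a molecule keeps even in its lowest vibrational state. With this term included, the step has a barrier that comes to 18.8 kcal/mol in electronic energy with zero-point energy above the separated molecules at ωB97M-V/def2-TZVP//B3LYP-D3(BJ)/def2-SVP in the gas phase. Enthalpy brings a barrier that comes to 17.8 kcal/mol in enthalpy above the separated molecules at ωB97M-V/def2-TZVP//B3LYP-D3(BJ)/def2-SVP in the gas phase. Free energy brings a barrier that comes to 29.5 kcal/mol in free energy (harmonic, 1 atm) above the separated molecules at ωB97M-V/def2-TZVP//B3LYP-D3(BJ)/def2-SVP in the gas phase. The treatment of the low modes gives a barrier that comes to 30.1 kcal/mol in free energy (low modes after Grimme, 1 atm) above the separated molecules at ωB97M-V/def2-TZVP//B3LYP-D3(BJ)/def2-SVP in the gas phase. The standard state comes next, with a barrier that comes to 27.6 kcal/mol in free energy (harmonic, 1 M) above the separated molecules at ωB97M-V/def2-TZVP//B3LYP-D3(BJ)/def2-SVP in the gas phase. With both choices in place, the step has a barrier that comes to 28.2 kcal/mol in free energy (low modes after Grimme, 1 M) above the separated molecules at ωB97M-V/def2-TZVP//B3LYP-D3(BJ)/def2-SVP in the gas phase.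

The same ladder can be read at the level of the geometries. There, at B3LYP-D3(BJ)/def2-SVP in the gas phase, electronic energy with zero-point energy in place of electronic energy raises the barrier, counted from the separated molecules, by 1.4 kcal/mol. On the next rung, at B3LYP-D3(BJ)/def2-SVP in the gas phase, enthalpy in place of electronic energy moves the barrier, counted from the separated molecules, by 0.4 kcal/mol: the two values count as about the same. For the free energies at one atmosphere, at B3LYP-D3(BJ)/def2-SVP in the gas phase, free energy (harmonic, 1 atm) in place of electronic energy raises the barrier, counted from the separated molecules, by 12.1 kcal/mol, and at B3LYP-D3(BJ)/def2-SVP in the gas phase, free energy (low modes after Grimme, 1 atm) in place of electronic energy raises the barrier, counted from the separated molecules, by 12.7 kcal/mol. For the free energies at one molar, at B3LYP-D3(BJ)/def2-SVP in the gas phase, free energy (harmonic, 1 M) in place of electronic energy raises the barrier, counted from the separated molecules, by 10.2 kcal/mol, and at B3LYP-D3(BJ)/def2-SVP in the gas phase, free energy (low modes after Grimme, 1 M) in place of electronic energy raises the barrier, counted from the separated molecules, by 10.8 kcal/mol.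

What do other levels give on the same geometries? In the calculation, the barrier in electronic energy above the separated molecules in the gas phase, always with the saddle point and the minima on both sides as optimised at B3LYP-D3(BJ)/def2-SVP, comes to 14.5 kcal/mol at B3LYP-D3(BJ)/def2-SVP, 17.2 kcal/mol at M06-2X/6-31G(d), 17.9 kcal/mol at ωB97X-D/def2-SVP, 20.2 kcal/mol at ωB97X-D/def2-TZVP and 17.4 kcal/mol at ωB97M-V/def2-TZVP. Level by level, with B3LYP-D3(BJ)/def2-SVP as the reference, M06-2X/6-31G(d)//B3LYP-D3(BJ)/def2-SVP gives a barrier, counted from the separated molecules, that is 2.7 kcal/mol higher, in electronic energy in the gas phase. Next, with B3LYP-D3(BJ)/def2-SVP as the reference, ωB97X-D/def2-SVP//B3LYP-D3(BJ)/def2-SVP gives a barrier, counted from the separated molecules, that is 3.4 kcal/mol higher, in electronic energy in the gas phase. Then, with B3LYP-D3(BJ)/def2-SVP as the reference, ωB97X-D/def2-TZVP//B3LYP-D3(BJ)/def2-SVP gives a barrier, counted from the separated molecules, that is 5.7 kcal/mol higher, in electronic energy in the gas phase.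

A solvent continuum comes last. For toluene, at B3LYP-D3(BJ)/def2-SVP, in electronic energy, a conductor-like polarizable continuum model of toluene in place of the gas phase raises the barrier, counted from the separated molecules, by 1.4 kcal/mol, and at B3LYP-D3(BJ)/def2-SVP, in electronic energy, the SMD (solvation model based on density) continuum model of toluene in place of the gas phase raises the barrier, counted from the separated molecules, by 1.4 kcal/mol. For acetonitrile, at B3LYP-D3(BJ)/def2-SVP, in electronic energy, a conductor-like polarizable continuum model of acetonitrile in place of the gas phase raises the barrier, counted from the separated molecules, by 2.7 kcal/mol, and at B3LYP-D3(BJ)/def2-SVP, in electronic energy, the SMD (solvation model based on density) continuum model of acetonitrile in place of the gas phase raises the barrier, counted from the separated molecules, by 1.9 kcal/mol.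

Where does the step lead? The path has a -21.6 kcal/mol reaction energy in electronic energy between the minima at the two ends of the path at B3LYP-D3(BJ)/def2-SVP in the gas phase. The step has a -31.2 kcal/mol reaction energy in electronic energy between the minima at the two ends of the path at ωB97M-V/def2-TZVP//B3LYP-D3(BJ)/def2-SVP in the gas phase.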